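On seeing `N[C:1](N)=[N:9]O` and `C[C:3](N)=[O:7]`, the forecaster thought of a four-centre addition of the amide carbonyl across the carbon-nitrogen double bond of the other partner. The drawn structures say what has to happen: C3-N9 forms, O7-C1 forms, and the product `CC1(N)OC(N)(N)N1O` holds a four-membered ring.

What would a reader need to know for the height of the barrier? The forecaster reasoned that both partners would give up their conjugation when the two carbons become tetrahedral. It reasoned that a small ring with several heteroatom substituents should place the product high above the reactants. The forecaster judged both carbons to be poor electrophiles because of their amino groups, and it thought the two nucleophilic atoms no more than moderate. It expected a closure of four centres to have no helpful orbital arrangement, so the barrier should be high. The forecaster assumed that contacts between the polar groups would take something off again.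

What of the look of the transition state? The forecaster reasoned that a step so costly in energy should have a late, product-like saddle point. It pictured attack of the nitrogen on the amide carbon, which would leave the oxygen alkoxide-like. It expected the carbon-nitrogen contact to be close to a full bond in length. The forecaster thought the oxygen-carbon contact would be longer, because the carbon with two amino groups should be the more reluctant electrophile.

The RGD1 data set gives the saddle point and the energies: electronic energies at B3LYP-D3/TZVP in the gas phase, each side as the set optimised it, each molecule on its own. Ours, on the set's geometries, are the bond orders (Wiberg, IAO basis) and the IAO charges, at B3LYP-D3(BJ)/def2-SVP. The set assigned the saddle point to this reaction with a trained classifier, and it reports no path followed from it at a DFT level.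

The geometry has to be known before anything else. For the nitrogen-carbon contact, the optimised saddle point has C3-N9 at 1.56 Å at the transition state; the forecast of 1.60 Å for C3-N9 came out 0.04 Å too long, which counts as a hit. Next comes the oxygen-carbon contact, where the same structure shows O7-C1 at 2.32 Å. The forecast of 1.95 Å for O7-C1 came out 0.37 Å too short.

A length is not a bond, and the bond orders have to be asked as well. The analysis assigns a bond order of 0.77 for C3-N9 and a bond order of 0.11 for O7-C1. How much of each bond's change is that? In shares: C3-N9 has made 79% of its change in bond order, and O7-C1 has made 13% of its change in bond order. On average the two forming bonds stand at 46% of their change in bond order. On where that places the saddle point: the blind forecast that the transition state would be late does not hold: the saddle point is central.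

The energies remain. How do the two sides compare? The calculation gives a 26.0 kcal/mol reaction energy. For the way back there is a 14.4 kcal/mol reverse barrier above the product. The forward climb is a barrier above the separate reactants that comes to 40.4 kcal/mol, and the blind forecast of 48.0 kcal/mol for the barrier came out 7.6 kcal/mol too high.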